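An amino group and a nitrogen bearing a hydroxyl group sit on the same alkene carbon, and carbon monoxide is the partner: `[C-:2]#[O+:8].CC(C)=[C:4](N)[NH:9]O>>CC(C)=[C:4](N)[C:2](=[O:8])[NH:9]O`. A class here gathers steps in which the same bonds change; in this step a carbon-carbon bond forms, a carbon-nitrogen bond forms, a carbon-nitrogen bond breaks and a carbon-oxygen triple bond becomes a double bond; its fellow members are steps that start from two molecules, from a public data set, recomputed here. Membership goes by the changing bonds and by which of them share an atom, not by what else the molecules bear; the largest member has 10 non-hydrogen atoms.

Carbon monoxide consists of C2 and O8, joined by a triple bond, with a formal negative charge on C2 and a formal positive charge on O8. In the other molecule, C4 carries the amino group and N9, and a double bond joins it to a carbon with two methyl groups. N9 carries one hydrogen and the hydroxyl group. The carbon of carbon monoxide enters between C4 and N9: N9-C4 breaks, while C2-C4 and N9-C2 form as new bonds. C2-O8 drops to a double bond. At the saddle point, C2, C4 and N9 form a three-membered ring, and O8 lies outside it. In the product, C2 is a neutral carbonyl carbon bearing O8, C4 and N9; C4 bears C2 where N9 stood, and N9 is now the nitrogen of an amide with a hydroxyl group on it.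

On geometries from B3LYP-D3(BJ)/def2-SVP throughout: electronic energies in the gas phase, with barriers from the separated molecules. -4.2 kcal/mol: by so much this step's barrier moves from B3LYP/def2-SVP, 58.7 kcal/mol, to B3LYP-D3(BJ)/def2-SVP, 54.5 kcal/mol. The 68 steps of its class computed alike show -3.4 kcal/mol in the median for that change, eight of ten between -4.0 kcal/mol and -2.9 kcal/mol: this step lies under the lower end of that span. The barrier at B3LYP-D3(BJ)/def2-SVP of a next step computed alike is estimated by its barrier at B3LYP/def2-SVP with the class's median added, give or take 0.6 kcal/mol: the sum lay that near in eight of ten or more of the steps counted. Left as it stands, this step's 58.7 kcal/mol at B3LYP/def2-SVP lies 4.2 kcal/mol from its barrier at B3LYP-D3(BJ)/def2-SVP; with the median added the sum reads 55.3 kcal/mol and misses by 0.8 kcal/mol: outside the allowance. The 68 steps counted include this step. This step's barrier is better taken from ωB97M-V/def2-TZVP, which on the same geometries gives 65.9 kcal/mol.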